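`C(c1ccc(OS(=O)(=O)c2cccc3c2ccnc3)cc1)[C@H]1[C@H:1](C(=O)NC1=O)[CH:2]1[CH2:9][CH2:3][N:8]([C:6](c2ccc(Cl)c(c2)C(F)(F)F)=[O:7])[CH2:5][CH2:4]1`

A: Start beside the moving part. N8 carries an aroyl group through C6, with O7 on C6 and a chlorine and a trifluoromethyl group on the benzene ring beyond. On the opposite side of the ring, C2 carries C1, a member of an imide ring, and the neighbouring imide carbon holds a benzyl arm ending in an isoquinoline sulfonate ester.

`C(c1ccc(OS(=O)(=O)c2cccc3c2ccnc3)cc1)[C@H]1[C@H:1](C(=O)NC1=O)[CH:2]1[CH2:9][CH2:3][N:8]([C:6](c2ccc(Cl)c(c2)C(F)(F)F)=[O:7])[CH2:5][CH2:4]1`

B: The moving part reads off as the ring C4-C5-N8-C3-C9-C2, with C2 bonded back to C4. The step is a piperidine ring passing out of its chair.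

A: Take the forecast first, made from the drawing and the motion alone. The source of both energies and geometries is OrbMol v2 (a neural network potential).

B: The forecaster reasoned that N8, carrying the aroyl group, stayed almost planar with its lone pair delocalised into the carbonyl, which flattened the ring there and removed one normal puckered centre. Torsions about the N8 bonds looked softer than carbon-carbon torsions, so leaving the chair seemed likely to cost somewhat less than in cyclohexane, and the forecaster shaved both the barrier and the twist-boat penalty from a carbocycle's values. The amide was expected to hold its planarity throughout, with the aroyl group perhaps turning a little to ease contact with C5 and C3. At C2 the imide substituent was thought able to find a pseudo-equatorial site in the twist-boat, escaping any large new axial penalty, while the imide ring turned about the C1-C2 bond to absorb shifting contacts with C4 and C9. The distant sulfonate and isoquinoline arm was judged a spectator, though the loss of folded contacts might add a little to the cost. The forecaster finally placed the twist-boat above the chair.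

A: Which shapes did the calculation give?

B: A chair stands at the start and a twist-boat at the end. The chair is the one in which C1 on C2 is equatorial.

A: And the group on N8?

B: The total of the bond angles around N8 moves from about 350° through 358° at the top to about 350°. At the top the twist about N8-C6 (zero when flat) comes to about 5°.

A: Now the energies.

B: Barriers count from the starting minimum, as gas-phase electronic energy. The path crosses a 2.2 kcal/mol barrier. One starting conformer underlies the barrier. The end lies 3.1 kcal/mol below the start. The twist-boat then holds a return barrier of 5.3 kcal/mol.

A: Set those beside the forecast. For the barrier the forecast came to 9.5 kcal/mol, 7.3 kcal/mol too high. On end minus start the forecaster named 4.5 kcal/mol, which is 7.6 kcal/mol too high.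

B: The potential approximates ωB97M-V with def2-TZVPD.

A: Where does the path end?

B: The inverted chair lies beyond this step and was not calculated.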